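`FC(F)[C:2](=[CH2:8])[N-:6][N+:5]#[C:9]c1ccccc1>>FC(F)[C:2]1=[N:6][N:5]=[C:9](c2ccccc2)[CH2:8]1`

`Br[C:2](=[CH2:8])[N-:6][N+:5]#[C:9]c1ccccc1>>Br[C:2]1=[N:6][N:5]=[C:9](c2ccccc2)[CH2:8]1`

The two reactions shown share their class: either one, taken from left to right as drawn, is a 1,5-electrocyclisation of an N-vinyl nitrile imine.

The single change: the difluoromethyl member carries a difluoromethyl group on C2, and the bromo member carries a bromo group there. The rest of the drawing is common to both members. Left-hand side: an open chain. C8 is a methylene end, double-bonded to C2; C2 is bonded to N6, which carries the formal negative charge; N6 is bonded to N5, which carries the formal positive charge; N5 is triple-bonded to C9, and C9 bears a phenyl ring. Right-hand side: a neutral five-membered ring. Its atoms, going round, are C2, N6, N5, C9 and C8. The new bond is C9-C8, the one that closes the ring. C2-C8 drops to a single bond. N6-C2 rises to a double bond. C9-N5 is triple on the left and double on the right. No bond is lost outright, and both formal charges are gone. Where the group stands: on C2 on each side, directly on an atom whose bonds change, and C2 is bonded to C8, one end of the new bond.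

Right-hand side less left-hand side, taken between the reactant and the product, each at its lowest located minimum: that is either member's reaction energy; the structures of reactants and products were optimised once, at B3LYP-D3(BJ)/def2-SVP, and their harmonic frequencies come from that level too; the four reaction energies are computed at B3LYP-D3(BJ)/def2-SVP for the gas phase; two reaction energies within 1.0 kcal/mol of each other are too close to call; otherwise the more negative one is named as the lower; in the free energies the temperature is 298.15 K and each molecule is an ideal gas at 1 atm.

The difluoromethyl member has a reaction energy of -38.7 kcal/mol in electronic energy, the bromo member one of -36.3 kcal/mol; the difference comes to 2.4 kcal/mol, and the lower value belongs to the difluoromethyl member.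

For the reaction energy in free energy the calculation returns -35.1 kcal/mol for the difluoromethyl member and -32.3 kcal/mol for the bromo member: a difference of 2.8 kcal/mol, and the difluoromethyl member lies lower.

The bromo member's reaction energy less the difluoromethyl member's equals the energy of an exchange on paper, in which the bromo member's reaction runs forwards and the difluoromethyl member's backwards.

On going from electronic energy to free energy the reaction energy of the difluoromethyl member shifts by +3.6 kcal/mol, the one of the bromo member by +4.0 kcal/mol; with its sign, the difference is +2.4 kcal/mol before and +2.8 kcal/mol after the change, 0.4 kcal/mol apart.

For 86 pairs from 59 reactions of the class, one reaction energy shifts by 3.6 kcal/mol and a pair's difference by 0.3 kcal/mol (median sizes); in eight pairs out of ten the difference changes by 0.7 kcal/mol at most; ranking is possible in electronic energy for 54 pairs: in free energy the ranking comes out the same in 49, opposite in none, too close to call in 5; this pair is part of that count.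

In the case of one more pair from this class, take the difference as it stands in electronic energy and use that value in free energy: eight pairs out of ten stay within 0.7 kcal/mol; the ranking is kept in 49 of 54 ranked pairs; single reaction energies are shifted at least twice as much, 3.6 kcal/mol against 0.3 kcal/mol in the median; the 0.7 kcal/mol reflects how the differences scatter, not how accurate the harmonic treatment is.

For this pair the rule is off by 0.4 kcal/mol, a miss within the 0.7 kcal/mol that covers eight pairs in ten; the difluoromethyl member stays the lower member, in electronic energy and in free energy.

How often such an estimate holds was counted on some computed cases of the class; for further cases it may hold less often.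

B3LYP-D3(BJ)/def2-SVP puts the electronic reaction energies too high: on the same geometries ωB97M-V/def2-TZVP gives -50.5 kcal/mol for the difluoromethyl member and -48.9 kcal/mol for the bromo member.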